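Which bonds have to be made and broken in `COc1ccc([C:4](=[O:5])[N:1](C)[SiH3:6])cc1>>COc1ccc(/[C:4]([O:5][SiH3:6])=[N:1]\C)cc1`? As drawn, from left to right, this step is a 1,3-shift of a silyl group from nitrogen to oxygen. You make Si6-O5 and you break Si6-N1: one bond forms and one bond breaks. Two other bonds change their order, as you can read from the drawing: N1-C4 rises to a double bond and C4-O5 drops to a single bond.

What does the reactant look like around these atoms? It is an amide. C4 carries O5 as its carbonyl oxygen, N1 as its second neighbour, and a benzene ring as its third. That ring bears a methoxy group para to C4, and neither the ring nor the methoxy group takes part in any bond change as drawn. What sits on N1? You count three neighbours: C4, a methyl group and Si6. Si6 carries three hydrogens, and N1 is its fourth neighbour. O5 has a single neighbour, C4. N1 and O5 are both attached to C4, so the silyl group passes between two atoms that share a neighbour.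

And what is new in the product? Si6 now stands on O5, still with its three hydrogens, and a carbon-nitrogen double bond joins C4 to N1, which keeps its methyl group. As drawn, that methyl group lies across the double bond from O5, on the same side as the benzene ring.

Geometries from B3LYP-D3(BJ)/def2-SVP; on them electronic energies in the gas phase, barriers from the reactant at its lowest located minimum. This step's barrier reads 9.8 kcal/mol at M06-2X/def2-TZVP and 9.1 kcal/mol at ωB97M-V/def2-TZVP, a move by -0.7 kcal/mol. Among the 137 steps of its class computed alike the median move is -1.3 kcal/mol; between -1.7 kcal/mol and -0.6 kcal/mol lie eight of ten: this step lies inside that span. A next step of this class computed alike: its barrier at M06-2X/def2-TZVP plus the class's median, give or take 0.7 kcal/mol, is what to expect at ωB97M-V/def2-TZVP: it held in eight of ten or more of these steps. For this step too the sum came within the allowance: 8.5 kcal/mol, 0.6 kcal/mol from its barrier at ωB97M-V/def2-TZVP; taken as it is, the barrier at M06-2X/def2-TZVP misses that at ωB97M-V/def2-TZVP by 0.7 kcal/mol; this step is one of the 137 steps counted.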